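`C/[N:7]=[C:1](\C)[O:6][C:9](=O)c1ccc([N+](=O)[O-])cc1`

First thought on seeing the structures: the forecaster reasoned that this would be an acyl transfer inside one molecule, with the aroyl carbon C9 migrating from O6 to N7.

For my own reference, here is the drawing. In `C/[N:7]=[C:1](\C)[O:6][C:9](=O)c1ccc([N+](=O)[O-])cc1`, N7 carries a methyl group and is doubly bonded to C1. C1 carries a second methyl group and O6, and O6 is joined to C9, the carbonyl carbon of the benzoyl group with the nitro group on its ring. In `C[C:1](=[O:6])[N:7](C)[C:9](=O)c1ccc([N+](=O)[O-])cc1`, N7 carries its methyl group, C1 and C9, and C1 and O6 make up a carbonyl group. One bond forms, N7-C9, and one breaks, O6-C9, in the same step, while C1-O6 rises to a double bond and C1-N7 drops to a single bond.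

Back to the forecast. The forecaster pictured N7, C1, O6 and C9 all bonded in a ring at the transition state. The lone pair of N7 would attack C9 as the nucleophile, with C9 as the electrophile. The forecaster argued that the nitro group should make C9 a better target and should pull the barrier down. It reasoned that reorganising both bonds at once should still cost energy. The forecaster judged that the barrier should sit where concerted acyl shifts of this kind usually sit. For the geometry, the forecaster expected N7-C9 to be somewhat longer than O6-C9 at the transition state, with both clearly stretched beyond normal bonds. It concluded that bond making and bond breaking would be comparable in progress, and that the transition state would look like neither end, so central.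

Now to the calculation, taking the two reacting bonds one at a time and the energies after them. For the forming bond, the path closes with N7-C9 measuring 1.41 Å at the product end of the path, against N7-C9 measuring 1.83 Å at the transition state. The forecast of 1.95 Å for N7-C9 came out 0.12 Å too long, which counts as a hit.

On the oxygen side, the calculation pairs O6-C9 measuring 1.39 Å at the reactant end of the path with O6-C9 measuring 1.71 Å at the transition state. The forecast of 1.75 Å for O6-C9 came out 0.04 Å too long, which counts as a hit.

Next, the height of the climb. Convention for the energies in these notes: barriers are counted from the reactant at its lowest located minimum; unless something else is named they are given in free energy (harmonic, 1 M), in the gas phase, at ωB97M-V/def2-TZVP//B3LYP-D3(BJ)/def2-SVP. Five levels are worth keeping side by side here: the barrier in free energy (harmonic, 1 M) above the reactant at its lowest located minimum in the gas phase, always with the saddle point and the minima on both sides as optimised at B3LYP-D3(BJ)/def2-SVP, comes to 19.4 kcal/mol at B3LYP-D3(BJ)/def2-SVP, 17.7 kcal/mol at PBE0-D3(BJ)/def2-TZVP, 19.9 kcal/mol at ωB97X-D/def2-SVP, 19.9 kcal/mol at ωB97X-D/def2-TZVP and 20.1 kcal/mol at ωB97M-V/def2-TZVP. The blind forecast of 27.0 kcal/mol for the barrier in free energy (harmonic, 1 M) above the reactant at its lowest located minimum at ωB97M-V/def2-TZVP//B3LYP-D3(BJ)/def2-SVP in the gas phase came out 6.9 kcal/mol too high.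

The step as a whole carries a -11.3 kcal/mol reaction energy in free energy (harmonic, 1 M) between the separate, relaxed molecules of the two sides at ωB97M-V/def2-TZVP//B3LYP-D3(BJ)/def2-SVP in the gas phase. Two continuum media give a further view of the climb. Going from the gas phase to a conductor-like polarizable continuum model of toluene at B3LYP-D3(BJ)/def2-SVP, in electronic energy, lowers the barrier, counted from the reactant at its lowest located minimum, by 1.3 kcal/mol. Next to that, going from the gas phase to a conductor-like polarizable continuum model of acetonitrile at B3LYP-D3(BJ)/def2-SVP, in electronic energy, lowers the barrier, counted from the reactant at its lowest located minimum, by 2.5 kcal/mol.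

That leaves the look of the saddle point itself. Convention again, this time for the bonds and atoms: by bond order is meant the Wiberg bond order in the IAO basis, by charge the IAO charge, at B3LYP-D3(BJ)/def2-SVP. The two bonds at C9 come out with a bond order of 0.47 for N7-C9 at the transition state and a bond order of 0.53 for O6-C9. The two bonds at C1 come out with a bond order of 1.26 for C1-O6 and a bond order of 1.56 for C1-N7.

Charges only mean something in pairs, so I note each atom at both points. On the nitrogen, the reactant has a charge of -0.32 e on N7 at the reactant end of the path, and the saddle point has a charge of -0.24 e on N7 at the transition state. On the oxygen, the reactant has a charge of -0.35 e on O6 at the reactant end of the path, and the saddle point has a charge of -0.42 e on O6 at the transition state.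

The motion across the top is the other thing to write down. The optimised saddle point carries a single imaginary frequency of 360i cm-1. In that motion, of the stretching of the two forming and breaking bonds in the imaginary mode, N7-C9 makes up 48%.

Last comes the position along the path. N7-C9 has covered 43% of the way to its product bond order at the transition state, and O6-C9 has covered 44% of the way to its product bond order. On average the two forming and breaking bonds stand at 44% of their change in bond order. The blind forecast that the transition state would be central holds: the saddle point is central.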